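A: The forecaster reasoned from this drawing alone: `c1(Cl)c(cc2c(c1)n([c:7]([Cl:2])n2)[C@H]1C[C@@H]([C@@H](CO)O1)O)Cl.C1CCC[NH:5]1>>O[C@@H]1[C@@H](CO)O[C@@H](n2c3cc(c(cc3n[c:7]2[NH+:5]2CCCC2)Cl)Cl)C1.[Cl-:2]`. The forecaster thought of charge at once, since no base would be there to remove the proton from N5. It reasoned that two neutral molecules would give an ammonium-bearing cation and a chloride ion.

B: What class of step do we have?

A: The step is an attack of a neutral amine at a chlorine-bearing heteroaryl carbon.

B: What would weigh on the barrier, then?

A: The forecaster argued that the cost of separating charge should dominate. It thought C7 would be activated by the imine nitrogen beside it and by the chlorine on it. It expected the two chlorines on the benzo ring to pull some additional density away. It also reasoned that the ring nitrogen bearing the sugar would donate its lone pair into C7 and make that centre less electrophilic.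

B: Anything to offset the charge cost?

A: It expected attraction between the departing chlorine and the developing ammonium proton to offset only part of that cost.

B: And the two changing bonds at the saddle point?

A: The forecaster reasoned that such an unfavourable charge-separated side would place the transition state late for the nitrogen attack. It expected C7-N5 to be largely formed. It expected C7-Cl2 to be clearly stretched, with C7 nearly tetrahedral and chloride departing.

B: Now the calculation. What stands behind its numbers?

A: OrbMol v2 (a neural network potential) produced both geometries and energies. The measure is gas-phase electronic energy, from the separate molecules, except where stated. One initial conformer stands behind the barrier.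

B: How high does the barrier lie, then?

A: The climb comes out as a barrier of 8.0 kcal/mol. The blind guess of 35.0 kcal/mol for the barrier lay 27.0 kcal/mol too high.

B: How far have the bonds changed at the transition state?

A: GFN2-xTB supplied both the charges and the Wiberg bond orders. The saddle point shows a C7-N5 bond order of 0.49 at the transition state and a C7-Cl2 bond order of 0.83.

B: And the two molecules?

A: The substrate has taken up charge at the transition state, and the pyrrolidine has given up charge at the transition state.

B: Now the distances, with C7-N5.

A: The computation shows C7-N5 of length 1.44 Å at the end of the path and a C7-N5 distance of 1.81 Å in the transition state. The forecast of 1.70 Å for C7-N5 ended up 0.11 Å too short.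

B: And C7-Cl2?

A: The optimised structures show C7-Cl2 at 1.71 Å at the reactant end of the path and a C7-Cl2 distance of 1.85 Å in the transition state. The forecast of 2.25 Å for C7-Cl2 proved 0.40 Å too long. The potential aims to copy ωB97M-V with def2-TZVPD. To match DFT on steps of this kind, the energy of the saddle point was lowered by three tenths of a kcal/mol.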